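The forecaster thought first of a cyclopropane giving up one of its three carbons. The starting material `C1=[N:4][C@H:3]2[CH2:5][C@H:8]2CO1` is a bicycle: a three-membered ring of C3, C5 and C8 shares the C8-C3 edge with a six-membered ring that holds the nitrogen N4 and an oxygen. C3 carries N4, and N4 is already drawn with a double bond to the neighbouring ring carbon. In the product `C(OC[CH:8]=[CH2:5])=[N+:4]=[CH-:3]` the carbon C3 is no longer attached to either of its old ring partners. C5-C3 breaks and C8-C3 breaks. C5 and C8 stay joined and are drawn as a terminal vinyl group at the end of an open chain. C3 ends up as the terminal carbon of a chain of carbon, nitrogen and carbon, drawn with a formal negative charge on C3 and a formal positive charge on N4. Both rings are gone.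

The forecaster reasoned that this trade should cost a great deal of energy. It argued that opening the small ring would give back less than the making of a reactive, charge-separated fragment would take. It also held that two single bonds would be exchanged for two new pi bonds, which should add to the cost. From that the forecaster concluded that the transition state should lie late, with both breaking bonds stretched a long way from their starting lengths. The forecaster pictured the departing carbon leaving along a bent course, so that the two bonds would be stretched unequally. It reasoned that C8, which carries the oxymethylene group, should cope better with developing positive character, so it guessed the greater length for C8-C3 and expected C5-C3 to stay the tighter contact. For the barrier, the forecaster thought of thermal fragmentations that expel a carbene-like carbon and make a dipolar species, and it guessed a value in the range it held to be usual for them.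

Now to what the calculation gives, starting with geometry. In the bicycle the two bonds are ordinary ring bonds: the calculation has C5-C3 at 1.52 Å at the reactant end of the path and C8-C3 at 1.51 Å. At the saddle point, where the reacting atoms form a ring of three, it finds lengths of 2.25 Å for C5-C3 and 2.55 Å for C8-C3 at the transition state. The motion across the top belongs to a single imaginary frequency of 309i cm-1, and as for the course of events, along the path the bonds change in one stage.

How much bonding is left at that point? A word on the measure: the bond orders are of Wiberg's kind, in the IAO basis and the charges are IAO charges, at B3LYP-D3(BJ)/def2-SVP. By the calculation, C3 keeps a bond order of 0.25 for C5-C3 at the transition state and a bond order of 0.18 for C8-C3. The bonds that are to take up the slack show a bond order of 1.70 for N4-C3 and a bond order of 1.71 for C5-C8. Put as progress, on average the two breaking bonds stand at 77% of their change in bond order. The departing carbon is also worth a look for charge: the calculation puts -0.02 e on C3 at the reactant end of the path and -0.17 e on C3 at the transition state.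

Then the energies, with the convention stated once: the level is ωB97M-V/def2-TZVP//B3LYP-D3(BJ)/def2-SVP in the gas phase and the energies are given in electronic energy, unless something else is named; a barrier is counted from the minimum at the reactant end of the path. For the climb the calculation gives a barrier of 65.8 kcal/mol in electronic energy above the minimum at the reactant end of the path at ωB97M-V/def2-TZVP//B3LYP-D3(BJ)/def2-SVP in the gas phase. The open-chain product sits at a reaction energy of 56.2 kcal/mol in electronic energy between the minima at the two ends of the path at ωB97M-V/def2-TZVP//B3LYP-D3(BJ)/def2-SVP in the gas phase. A check with other functionals is at hand as well: on this one geometry the barrier in electronic energy above the minimum at the reactant end of the path in the gas phase comes to 59.6 kcal/mol at B3LYP-D3(BJ)/def2-SVP, 66.7 kcal/mol at M06-2X/def2-TZVP and 65.8 kcal/mol at ωB97M-V/def2-TZVP.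

That leaves the guesses, one at a time. On where the saddle point lies: the blind forecast that the transition state would be late holds: the saddle point is late. On the bond to the methylene carbon: the blind forecast of 2.05 Å for C5-C3 at the transition state came out 0.20 Å too short. On the bond to the substituted carbon: the forecast of 2.35 Å for C8-C3 came out 0.20 Å too short. On the height of the climb: the blind forecast of 40.0 kcal/mol for the barrier in electronic energy above the minimum at the reactant end of the path at ωB97M-V/def2-TZVP//B3LYP-D3(BJ)/def2-SVP in the gas phase came out 25.8 kcal/mol too low.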